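We begin with what the forecaster can see and what it cannot: it has the drawn structures and the bonds that change, and every number of the calculation is hidden from it. What stands on the board is `C=C/[CH:7]=[N+:1](/C)[CH2-:8].CC[C:3]#[CH:5]>>C=C[C@H:7]1[N:1](C)[CH2:8][C:3](CC)=[CH:5]1`. The step drawn here, read from left to right, is a 1,3-dipolar cycloaddition of an azomethine ylide to an alkyne. Partner A is `C=C/[CH:7]=[N+:1](\[CH2-:8])C`, which bears N1, C7 and C8, and partner B is `[CH:5]#[C:3]CC`, which bears C3 and C5.

Let us read the drawing slowly. Partner A carries a vinyl group on C7 and a methyl group on N1, and C8 is a bare methylene end. N1 bears the formal positive charge and C8 the formal negative charge. Partner B has an ethyl group on C3 and a hydrogen on C5. Two bonds form, C7-C5 and C8-C3, and the five atoms N1, C7, C5, C3 and C8 close a ring. C7-N1 drops to a single bond. C5-C3 is drawn triple on the left and double on the right. In the product the vinyl group stays on C7, the ethyl group on C3 and the methyl group on N1.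

Let us follow the forecast through before any number goes up on the board. The forecaster reasoned that the ylide would be a very reactive dipole. It argued that the ethyl group would do little for the alkyne, and that the vinyl group on C7 would push the barrier up a little. The forecaster concluded with a single figure for the barrier. For the geometry, the forecaster expected the two forming bonds to be unequal. It reasoned that the ethyl group on C3 would hold back the approach at C8-C3. It also reasoned that C7-C5 should be the shorter contact, since C5 carried only a hydrogen. The forecaster guessed a length for each of the two contacts. The forecaster expected an early transition state because it judged the dipole so reactive and the step so strongly exothermic.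

We turn now to the calculation, and we take the height of the climb before the geometry. What follows is electronic energy at ωB97M-V/def2-TZVP on geometries from B3LYP-D3(BJ)/def2-SVP in the gas phase wherever nothing else is named, with each barrier counted from the separated molecules. Keeping the structures of the saddle point and of the minima on both sides as B3LYP-D3(BJ)/def2-SVP gave them, the barrier in electronic energy above the separated molecules in the gas phase is 7.4 kcal/mol at B3LYP/6-31G(d), 3.7 kcal/mol at B3LYP-D3(BJ)/def2-TZVP and 2.8 kcal/mol at ωB97M-V/def2-TZVP. The blind forecast of 14.0 kcal/mol for the barrier in electronic energy above the separated molecules at ωB97M-V/def2-TZVP//B3LYP-D3(BJ)/def2-SVP in the gas phase was 11.2 kcal/mol too high. Between the two sides of the drawn step stands a reaction energy of -81.7 kcal/mol in electronic energy between the separate, relaxed molecules of the two sides at ωB97M-V/def2-TZVP//B3LYP-D3(BJ)/def2-SVP in the gas phase.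

How does the path run? The path runs in one stage.

What do the two contacts measure at the saddle point? The optimised structure has C7-C5 measuring 2.51 Å at the transition state. The forecast of 2.25 Å for C7-C5 was 0.26 Å too short. At the other contact we find C8-C3 measuring 2.35 Å. The forecast of 2.40 Å for C8-C3 was 0.05 Å too long, which counts as a hit. The guess that C7-C5 would be the shorter contact does not hold: it is the longer of the two. For comparison we write beside them C7-C5 measuring 1.51 Å at the product end of the path and C8-C3 measuring 1.51 Å.

Now the frontier orbitals of the two partners. Partner A brings the HOMO of partner A at -4.2 eV at B3LYP-D3(BJ)/def2-SVP, and partner B brings the LUMO of partner B at 1.0 eV at B3LYP-D3(BJ)/def2-SVP. Setting both directions side by side, the gap from the HOMO of partner A to the LUMO of partner B at B3LYP-D3(BJ)/def2-SVP, 5.3 eV, is smaller than the gap from the HOMO of partner B to the LUMO of partner A at B3LYP-D3(BJ)/def2-SVP, 6.4 eV.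

Where does the charge go as the partners meet? We need a yardstick here, and the charges are IAO charges and the bond orders are of Wiberg's kind, in the IAO basis, at B3LYP-D3(BJ)/def2-SVP. Partner A has given up 0.11 e of charge at the transition state, and partner B has taken up 0.11 e of charge at the transition state. The methylene end of partner A appears as C8 with a charge of -0.35 e at the reactant end of the path, next to C8 with a charge of -0.28 e at the transition state. The terminal carbon of partner B appears as C5 with a charge of -0.24 e at the reactant end of the path, next to C5 with a charge of -0.28 e at the transition state.

That leaves the question of how far the bonds have come. The two new contacts carry a bond order of 0.20 for C7-C5 and a bond order of 0.25 for C8-C3. The three bonds already present in the partners show a bond order of 1.28 for C7-N1, a bond order of 2.60 for C5-C3 and a bond order of 1.32 for N1-C8. C7-C5 has covered 19% of the way to its product bond order, and C8-C3 has covered 24% of the way to its product bond order. The two forming bonds have made 22% of their change in bond order on average, with a synchronicity of 0.88 at the transition state. The blind forecast that the transition state would be early holds: the saddle point is early.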